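`C[N:1]([CH:5]=O)[CH:3](N)[OH:6]`

Notes to self, reading off the drawing: N1 carries a methyl group, a formyl group through C5, and the carbon C3, while C3 carries an amino group, the hydroxyl oxygen O6 and one hydrogen, as here: `C[N:1]([CH:5]=O)[CH:3](N)[OH:6]>>C/[N:1]=[CH:3]\N.O=[CH:5][OH:6]`. The class of this step gathers steps that start from one molecule, drawn from two public data sets and recomputed at one level, in each of which, as here, a carbon-oxygen bond forms, a carbon-nitrogen bond breaks, a carbon-oxygen bond breaks and a carbon-nitrogen single bond becomes a double bond. For the class it counts which bonds change and which of them share an atom, nothing else in the molecule; no member has more than 10 non-hydrogen atoms. The reactant is one open-chain molecule with no ring anywhere. N1 bears no hydrogen. C5 is the formyl carbon, with one hydrogen, a double bond to its oxygen and a single bond to N1. C3 has four different neighbours as drawn: N1, the amino nitrogen, O6 and a hydrogen. It is a stereocentre, and the drawing leaves its configuration open. The path from O6 to C5 in the drawing runs through C3 and N1, three bonds long. In this one step, C3-O6 breaks and C5-O6 forms, so O6 changes its carbon. N1-C5 breaks, and C3-N1 rises to a double bond. At the saddle point N1, C3, O6 and C5 form a ring of four atoms. Two molecules come out of the one: an amidine, whose C3 now bears a double bond to N1, and formic acid, whose C5 now bears the hydroxyl oxygen O6. Measured from the minimum at the reactant end of the path, the two barriers share one level, B3LYP-D3(BJ)/def2-SVP in the gas phase, which also gave geometries and harmonic frequencies; in this class one molecule passes through the saddle point. The zero-point energy is the vibrational energy left at absolute zero; the saddle point's share less the starting point's is added to the electronic barrier. In electronic energy the barrier is 46.7 kcal/mol, with zero-point energy 44.8 kcal/mol: this step's correction comes to -1.9 kcal/mol. Counted over 134 of the class's steps, the correction has a median of -3.2 kcal/mol; the middle four fifths reach from -4.0 kcal/mol to -2.3 kcal/mol; the step told here lies over that range. To estimate a further step of this class, take 3.2 kcal/mol off its electronic barrier and expect to be within 0.9 kcal/mol, as for at least four in five counted steps. Here: 43.5 kcal/mol with the median correction, 44.8 kcal/mol by the calculation: 1.3 kcal/mol apart, outside the margin.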